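In `C[CH2:3][OH:7]` the carbon C3 carries a methyl group, the hydroxyl oxygen O7 and the hydrogen H3, and H7 is bonded to O7. In `COC[C@H](C)[CH:6]=[O:9]` the carbonyl carbon C6 is double-bonded to O9, and the carbon next to C6 bears a methyl group and a methoxymethyl group. Drawn in full, the step is `C[CH2:3][OH:7].COC[C@H](C)[CH:6]=[O:9]>>C[CH:3]=[O:7].COC[C@H](C)[CH2:6][OH:9]`. As drawn, from left to right, this step is an uncatalysed transfer of two hydrogens from an alcohol to a carbonyl group.

Which bonds must change? H3-C3 and O7-H7 break, while H3-C6 and H7-O9 form. C3-O7 rises to a double bond and C6-O9 drops to a single bond.

How might such a step run? From the structures one would expect a costly transfer, with no metal or acid present to polarise the carbonyl group. The forecaster reasoned that H3 would leave a weakly activated carbon and would arrive at a carbon that would not be strongly electrophilic. The two sides should lie close in energy, and no driving force would pull the transition state toward either end. The forecaster concluded that it would stand near the middle of the path. The proton passing between the oxygens should ride along with the motion of H3, and the forecaster expected the bond changes to be synchronous. It pictured one concerted motion of both hydrogens, with no intermediate and no shoulder on the way.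

Now to the calculation. Unless something else is named, barriers are counted from the complex of the two partners and given in electronic energy, in the gas phase, at B3LYP-D3(BJ)/def2-SVP. The bond orders are of Wiberg's kind, in the IAO basis.

Where does the transition state lie? 49% of the stretch of the path in which the bonds change lies before the transition state. H3 and H7 are the atoms to look at, each with the bond it leaves and the bond it enters. 51% of the way along the stretch of the path in which the bonds change, the electronic energy at B3LYP-D3(BJ)/def2-SVP in the gas phase lies 29.2 kcal/mol above the complex of the two partners; H3-C6 measures 1.29 Å (bond order 0.51), H7-O9 measures 1.18 Å (0.45), H3-C3 measures 1.36 Å (0.41), O7-H7 measures 1.20 Å (0.42). The blind forecast that the transition state would be central holds: early or late is judged here by the bond orders: on average the four forming and breaking bonds have come 48% of their way at the transition state (early under 40%, late over 60%), which makes it central; the place on the way, in per cent of the stretch, is a second measure.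

How high is the barrier? The calculation gives a barrier of 33.7 kcal/mol in electronic energy above the complex of the two partners at ωB97M-V/def2-TZVP//B3LYP-D3(BJ)/def2-SVP in the gas phase. The path itself has a barrier of 29.4 kcal/mol in electronic energy above the complex of the two partners at B3LYP-D3(BJ)/def2-SVP in the gas phase. The blind forecast of 40.0 kcal/mol for the barrier in electronic energy above the complex of the two partners at B3LYP-D3(BJ)/def2-SVP in the gas phase lies 10.6 kcal/mol over the calculated value.

Do the bonds change together or one after the other? The blind forecast that the two bonds would change together along the path holds: along the path H3-C3 and O7-H7 change together. For the two bonds that break, H3-C3 is half changed at 48% of the stretch of the path in which the bonds change, and O7-H7 is half changed at 50% of that stretch.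

In how many stages does the path run? The blind forecast that the path would run in one stage holds: the path runs in one stage.

Further along the stretch, the atoms to look at are again H3 and H7. 95% of the way along the stretch of the path in which the bonds change, the electronic energy at B3LYP-D3(BJ)/def2-SVP in the gas phase lies 9.8 kcal/mol above the complex of the two partners; H3-C6 measures 1.10 Å (bond order 0.88), H7-O9 measures 0.98 Å (0.77), H3-C3 measures 1.87 Å (0.05), O7-H7 measures 1.64 Å (0.10). The path goes on beyond the point at 95% of that stretch: the energy there is still 9.9 kcal/mol above the minimum at the product end of the path. The step has a reaction energy of -0.1 kcal/mol in electronic energy between the minima at the two ends of the path at B3LYP-D3(BJ)/def2-SVP in the gas phase.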